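`COC(=O)O[C:1]1=[CH:8][C@@H:6](C)[O:7][C:9](=O)[CH2:2]1`

No bond has to be made between atoms that start apart; two have to be broken, C2-C9 and C6-O7. The reactant, `COC(=O)O[C:1]1=[CH:8][C@@H:6](C)[O:7][C:9](=O)[CH2:2]1`, is a six-membered cyclic ester with a methyl group and a methyl carbonate group on the ring. Going round the ring, C1 is joined by a double bond to C8, which carries one hydrogen. C8 is joined to C6, a stereogenic carbon with one hydrogen and the methyl group. C6 is bonded to the ring oxygen O7, O7 to the carbonyl carbon C9, and C9 to the methylene carbon C2, and C2 closes the ring at C1. The methyl carbonate group is attached to C1 through one of its oxygens.

Once the two bonds are gone, the ring is open and the molecule has come apart into two products. O7-C9 rises to a double bond, and C9 leaves with O7 and its carbonyl oxygen as carbon dioxide, `O=C=O`. The rest of the ring stays in one open chain, `[CH2:2]=[C:1](/[CH:8]=[CH:6]/C)OC(=O)OC`. In that chain, C2-C1 rises to a double bond, and C2 keeps its two hydrogens as a methylene end on C1. C8-C6 rises to a double bond, and C1-C8 drops to a single bond. The methyl carbonate group stays on C1, which is now the branching carbon of the chain. C8 keeps its hydrogen. The methyl group stays on C6, which also keeps its hydrogen and is no longer stereogenic; the new double bond is drawn in the (E) form.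

As drawn, this reaction is a retro-hetero-Diels-Alder loss of carbon dioxide from a 3,6-dihydro-2-pyranone to a diene; a card of that class is counted over 53 such reactions that we have computed ourselves, each with a path that joins its two ends; all of them are computed here along the path that forms the new stereogenic double bond in the (E) form, and start from a 3,6-dihydro-2-pyranone with groups at position 6 and on the double bond. Energies are electronic energies at ωB97M-V/def2-TZVP//B3LYP-D3(BJ)/def2-SVP in the gas phase; a barrier counts from the minimum at the reactant end of the path. The card's barriers have a median of 40.6 kcal/mol; eight of ten lie between 36.3 kcal/mol and 50.2 kcal/mol. How far such an estimate carries, the members show: left out in turn and given the median of the others, they are missed by 4.9 kcal/mol on the mean; for 21% of them the estimate lies within two kcal/mol. Left out in its turn, this reaction is given 40.7 kcal/mol. Calculated, the barrier is 39.1 kcal/mol. Among the card's barriers this one lies inside the span that holds eight of ten. At 1.6 kcal/mol too high, the estimate's miss is smaller than the card's mean error of 4.9 kcal/mol. At the saddle point, C2-C9: between 1.69 Å and 1.81 Å in eight of ten of the card's reactions, 1.74 Å by the card's estimate, 1.72 Å in the calculation; C6-O7: between 2.20 Å and 2.26 Å in eight of ten of the card's reactions, 2.24 Å by the card's estimate, 2.23 Å in the calculation. By how far its bonds have changed, this is a central transition state.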